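Before trusting any number, look at what is drawn: `CS(=O)(=O)[C-:6]([N+:4](C)=[CH2:5])[C:8](C1CCC1)=[O:1]>>CS(=O)(=O)[C:6]1=[C:8](C2CCC2)[O:1][CH2:5][N:4]1C`. On the left, C6 carries the formal negative charge and three substituents: a methylsulfonyl group, the nitrogen N4 and the acyl carbon C8. N4 carries the formal positive charge, a methyl group and a double bond to the methylene end C5. C8 bears a cyclobutyl ring and a double bond to O1. On the right, C5-O1 is the new bond, N4-C5 drops to a single bond, C8-O1 drops to a single bond and C6-C8 rises to a double bond. The product holds a five-membered ring.

The step drawn here, read from left to right, is a ring closure of an acyl azomethine ylide to a 4-oxazoline.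

What has to be known now? How high is the barrier to this closure? When someone quotes "the barrier", which energy do they mean, and does the choice change the answer? Where does the step end?

Any height needs its terms: the level is ωB97M-V/def2-TZVP//B3LYP-D3(BJ)/def2-SVP in the gas phase, the energies are given in electronic energy and a barrier is counted from the reactant at its lowest located minimum, unless something else is named. For the saddle point on the way to C5-O1, the calculation finds a 1.0 kcal/mol barrier at ωB97M-V/def2-TZVP//B3LYP-D3(BJ)/def2-SVP in the gas phase, in electronic energy, above the reactant at its lowest located minimum.

That is the bare electronic energy, and a sceptic asks what each further term does to it. Zero-point energy is the energy that a molecule's vibrations keep in their lowest quantum state. With this term included, the saddle point stands at a 0.9 kcal/mol barrier at ωB97M-V/def2-TZVP//B3LYP-D3(BJ)/def2-SVP in the gas phase, in electronic energy with zero-point energy, above the reactant at its lowest located minimum.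

What about thermal terms? Enthalpy brings a 0.3 kcal/mol barrier at ωB97M-V/def2-TZVP//B3LYP-D3(BJ)/def2-SVP in the gas phase, in enthalpy, above the reactant at its lowest located minimum. What does a move of this kind count for? Going from electronic energy to enthalpy at B3LYP-D3(BJ)/def2-SVP in the gas phase moves the barrier, counted from the reactant at its lowest located minimum, by 0.7 kcal/mol: the two values count as about the same.

The next quantity to test is free energy, and the calculation arrives at a 1.4 kcal/mol barrier at ωB97M-V/def2-TZVP//B3LYP-D3(BJ)/def2-SVP in the gas phase, in free energy (harmonic, 1 atm), above the reactant at its lowest located minimum. Does this move count for any more? Going from electronic energy to free energy (harmonic, 1 atm) at B3LYP-D3(BJ)/def2-SVP in the gas phase moves the barrier, counted from the reactant at its lowest located minimum, by 0.4 kcal/mol: the two values count as about the same.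

Two choices inside free energy remain open. What does the treatment of low modes do? Here the saddle point stands at a 1.2 kcal/mol barrier at ωB97M-V/def2-TZVP//B3LYP-D3(BJ)/def2-SVP in the gas phase, in free energy (low modes after Grimme, 1 atm), above the reactant at its lowest located minimum.

And the standard state? The harmonic treatment carries a 1.4 kcal/mol barrier at ωB97M-V/def2-TZVP//B3LYP-D3(BJ)/def2-SVP in the gas phase, in free energy (harmonic, 1 M), above the reactant at its lowest located minimum. The treatment after Grimme carries a 1.2 kcal/mol barrier at ωB97M-V/def2-TZVP//B3LYP-D3(BJ)/def2-SVP in the gas phase, in free energy (low modes after Grimme, 1 M), above the reactant at its lowest located minimum.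

One question is left: where does the step lead?

The closure has a -17.7 kcal/mol reaction energy at ωB97M-V/def2-TZVP//B3LYP-D3(BJ)/def2-SVP in the gas phase, in electronic energy, between the minima at the two ends of the path.

The same step has a -11.4 kcal/mol reaction energy at B3LYP-D3(BJ)/def2-SVP in the gas phase, in electronic energy, between the minima at the two ends of the path.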